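The question: what happens to the ring along the path of `COCC(C)(C)[c:2]1[n:3][s:7][c:9](=O)[o:5]1>>COCC(C)(C)[C:2]#[N+:3][S-:7].O=[C:9]=[O:5]`, and how high is its barrier?

Two bonds have to break, C2-O5 and S7-C9. The step drawn here, read from left to right, is a loss of carbon dioxide from a 1,3,4-oxathiazol-2-one to a nitrile sulfide. The reactant is a five-membered ring. Its atoms run from C2 to N3, on to S7, on to C9, on to O5 and back to C2. C9 carries the carbonyl oxygen outside the ring, and C2 carries a carbon that bears two methyl groups and a methoxymethyl group. C2-O5 joins the substituted ring carbon to the ring oxygen, and S7-C9 joins the sulfur to the carbonyl carbon. O5 and C9 stay bonded to each other, and so do N3 and S7. Carbon dioxide leaves with C9, O5 and the carbonyl oxygen. The nitrile sulfide keeps C2, N3, S7 and the whole side chain, and nothing in that side chain is drawn as changing. On the product side, C2 and N3 are drawn with a triple bond, N3 has a formal positive charge and S7 a formal negative charge.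

The answer has to settle the place of the transition state, the sequence of the two bond changes and the height of the barrier. Unless something else is named, an energy here is an electronic energy at B3LYP-D3(BJ)/def2-SVP in the gas phase, and a barrier is counted from the minimum at the reactant end of the path. By bond order is meant the Wiberg bond order in the IAO basis.

The atoms to watch on the path are C2, O5, S7 and C9. 26% into the stretch of the path in which the bonds change, the electronic energy at B3LYP-D3(BJ)/def2-SVP in the gas phase stands at 25.1 kcal/mol above the minimum at the reactant end of the path; C2-O5 is 1.80 Å long (bond order 0.58), S7-C9 is 2.00 Å long (0.78).

Where does the transition state lie? The transition state lies at 47% of the stretch of the path in which the bonds change.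

How high is the barrier? The calculation gives a barrier in electronic energy above the minimum at the reactant end of the path at B3LYP-D3(BJ)/def2-SVP in the gas phase that comes to 31.7 kcal/mol. Beside it stands a barrier in electronic energy above the minimum at the reactant end of the path at ωB97M-V/def2-TZVP//B3LYP-D3(BJ)/def2-SVP in the gas phase that comes to 38.1 kcal/mol.

Do C2-O5 and S7-C9 change together or one after the other? Along the path C2-O5 changes before S7-C9. C2-O5 reaches half of its change at 30% of the stretch of the path in which the bonds change, and S7-C9 reaches half of its change at 49% of that stretch. The path has a single stage.

Which of C2-O5 and S7-C9 has come further at the transition state? At the transition state, S7-C9 is less advanced than C2-O5.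

How far have the bond changes come there? Judged by how far the bond changes have come at the transition state, 62% on average (under 40% early, over 60% late), the transition state is late; the per cent of the stretch says where it lies on the way, which is another measure.

Now look again at C2-O5 and S7-C9. 75% into the stretch of the path in which the bonds change, the electronic energy at B3LYP-D3(BJ)/def2-SVP in the gas phase stands at 25.5 kcal/mol above the minimum at the reactant end of the path; C2-O5 is 2.35 Å long (bond order 0.06), S7-C9 is 2.45 Å long (0.26). At 75% of that stretch the path is not yet at its end: the energy there lies 16.2 kcal/mol above the minimum at the product end of the path. The step has a 9.3 kcal/mol reaction energy in electronic energy between the minima at the two ends of the path at B3LYP-D3(BJ)/def2-SVP in the gas phase.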